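A: Take `[CH2:9]=[CH:4][CH2:8][O:2][c:11]1[cH:3][cH:13][c:5](O)[cH:12][cH:10]1` as drawn. The ring carbon C11 carries the ether oxygen O2, and O2 carries the allyl chain through its methylene end C8, with C4 in the middle and C9 as the terminal alkene carbon. The ring neighbour C3 bears one hydrogen. The hydroxyl group sits on C5, across the ring from C11.

B: Which bonds must change to reach `C=CC[C@H]1C=C(O)C=CC1=O`?

A: C3-C9 forms and O2-C8 breaks. C11-O2 rises to a double bond, which leaves O2 as a carbonyl oxygen. C8-C4 rises to a double bond and C4-C9 drops to a single bond. C3 ends as a saturated ring carbon that carries the allyl group and its hydrogen. The whole change is `O[c:5]1[cH:13][cH:3][c:11]([O:2][CH2:8][CH:4]=[CH2:9])[cH:10][cH:12]1>>O[C:5]1=[CH:13][C@H:3]([CH2:9][CH:4]=[CH2:8])[C:11](=[O:2])[CH:10]=[CH:12]1`.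

B: Where is the fork, if both paths share C3-C9 and O2-C8?

A: In the name. C3, C11, O2, C8, C4 and C9 form a six-membered ring at the transition state, a chair on one path and a boat on the other. Both paths end at the same drawn product.

B: What would one expect from the structures alone?

A: The forecaster reasoned that the unsubstituted allyl chain would favour neither shape. The forecaster reasoned that the hydroxyl group on C5 would shift both barriers equally. The boat should eclipse the two carbon fragments and bring C4 over the ring at a cost in torsion, while the chair should stagger them. The forecaster argued that the rigid ring would flatten the array and partly close the gap between the shapes. The forecaster expected that the chair path would have the lower barrier, and it guessed a figure for the gap. What follows is electronic energy at ωB97M-V/def2-TZVP on geometries from B3LYP-D3(BJ)/def2-SVP in the gas phase wherever nothing else is named, with each barrier counted from the reactant at its lowest located minimum. In the calculation, the blind forecast that the chair path would have the lower barrier holds: the barrier in electronic energy above the reactant at its lowest located minimum at ωB97M-V/def2-TZVP//B3LYP-D3(BJ)/def2-SVP in the gas phase on the chair path, 39.0 kcal/mol, is lower than that on the boat path, 44.1 kcal/mol.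

B: And the size of the gap?

A: The blind forecast of 4.0 kcal/mol for the gap by which the chair path would lie below the other, both barriers taken in electronic energy above the reactant at its lowest located minimum at ωB97M-V/def2-TZVP//B3LYP-D3(BJ)/def2-SVP in the gas phase, came out 1.1 kcal/mol too small, which counts as a hit.

B: Put the two paths side by side.

A: Computed side by side, the barrier in electronic energy above the reactant at its lowest located minimum at ωB97M-V/def2-TZVP//B3LYP-D3(BJ)/def2-SVP in the gas phase of the boat path lies 5.1 kcal/mol above that of the chair path. The chair path is favoured over the boat path, of the paths computed.

B: What sets the two transition states apart?

A: The bond orders are of Wiberg's kind, in the IAO basis, at B3LYP-D3(BJ)/def2-SVP. The transition state is central in both paths. O2-C8 has covered 70% of the way to its product bond order at the chair transition state, and at the chair transition state, C3-C9 is less advanced than O2-C8.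

B: And on the boat path?

A: O2-C8 has covered 75% of the way to its product bond order at the boat transition state, and O2-C8 is further along than C3-C9 at the boat transition state.

B: How even is the change over the forming and breaking bonds?

A: The synchronicity at the boat transition state, 0.63, is smaller than that at the chair transition state, 0.70. Beside that, the two paths are about the same in the mean share of their change in bond order that the two forming and breaking bonds have made and the share of its change in bond order that C3-C9 has made, all at the transition state.

B: And between the two sides of the reaction?

A: As computed, the reaction energy in electronic energy between the separate, relaxed molecules of the two sides at ωB97M-V/def2-TZVP//B3LYP-D3(BJ)/def2-SVP in the gas phase on the chair path, 8.0 kcal/mol, and that on the boat path, 8.1 kcal/mol, are about the same.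

B: And with the functional used for the geometries?

A: There the calculation finds that the barrier in electronic energy above the reactant at its lowest located minimum at B3LYP-D3(BJ)/def2-SVP in the gas phase on the boat path, 36.4 kcal/mol, is higher than that on the chair path, 32.7 kcal/mol.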